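In `N#Cc1ccc([C@H:3]([F:9])[CH2:2][SiH3:8])cc1`, C3 bears F9 and a benzene ring with a cyano group in the para position, and the neighbouring C2 bears the silyl group around Si8. The step as drawn is `N#Cc1ccc([C@H:3]([F:9])[CH2:2][SiH3:8])cc1>>N#Cc1ccc([CH:3]=[CH2:2])cc1.[F:9][SiH3:8]`.

As drawn, from left to right, this step is a four-centre beta-elimination of a 2-substituted ethylsilane.

Which bonds must change? Si8-F9 forms, Si8-C2 breaks, C3-F9 breaks, and C2-C3 rises to a double bond. The new double bond carries the aryl ring on C3.

Which way should the energy go? The forecaster reasoned that the new silicon-fluorine bond would more than repay the lost carbon-fluorine bond. It also reasoned that the new pi bond between C2 and C3 would roughly repay the lost silicon-carbon bond. Conjugation with the aryl ring should add to that repayment. The forecaster concluded that the step would run downhill.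

How hard should the step be? Fluorine should be a poor leaving group from carbon. The four-centre geometry should be costly too. The forecaster reasoned that the cyano group would disfavour positive character at C3 and push the barrier up. It expected the silyl group on C2 to ease the negative character there and keep the step from being prohibitive.

How high is the barrier, then? Unless something else is named, barriers are counted from the reactant at its lowest located minimum and given in electronic energy, in the gas phase, at ωB97M-V/def2-TZVP//B3LYP-D3(BJ)/def2-SVP. The calculation arrives at a barrier of 31.8 kcal/mol in electronic energy above the reactant at its lowest located minimum at ωB97M-V/def2-TZVP//B3LYP-D3(BJ)/def2-SVP in the gas phase. The blind forecast of 35.0 kcal/mol for the barrier in electronic energy above the reactant at its lowest located minimum at ωB97M-V/def2-TZVP//B3LYP-D3(BJ)/def2-SVP in the gas phase came out 3.2 kcal/mol too high.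

What happens to that figure as the kind of energy changes? Zero-point energy is the vibrational energy that a molecule keeps even at absolute zero. Adding it gives a barrier of 30.4 kcal/mol in electronic energy with zero-point energy above the reactant at its lowest located minimum at ωB97M-V/def2-TZVP//B3LYP-D3(BJ)/def2-SVP in the gas phase. Enthalpy comes next, with a barrier of 30.3 kcal/mol in enthalpy above the reactant at its lowest located minimum at ωB97M-V/def2-TZVP//B3LYP-D3(BJ)/def2-SVP in the gas phase. Free energy follows, with a barrier of 30.6 kcal/mol in free energy (harmonic, 1 atm) above the reactant at its lowest located minimum at ωB97M-V/def2-TZVP//B3LYP-D3(BJ)/def2-SVP in the gas phase. The treatment of the low modes gives a barrier of 30.6 kcal/mol in free energy (low modes after Grimme, 1 atm) above the reactant at its lowest located minimum at ωB97M-V/def2-TZVP//B3LYP-D3(BJ)/def2-SVP in the gas phase. For the other standard state the calculation has a barrier of 30.6 kcal/mol in free energy (harmonic, 1 M) above the reactant at its lowest located minimum at ωB97M-V/def2-TZVP//B3LYP-D3(BJ)/def2-SVP in the gas phase, and with the low modes treated as well a barrier of 30.6 kcal/mol in free energy (low modes after Grimme, 1 M) above the reactant at its lowest located minimum at ωB97M-V/def2-TZVP//B3LYP-D3(BJ)/def2-SVP in the gas phase.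

Where does the count start? The minimum at the reactant end of the path serves as a starting point of its own. From that minimum the calculation finds a barrier of 31.1 kcal/mol in electronic energy above the minimum at the reactant end of the path at ωB97M-V/def2-TZVP//B3LYP-D3(BJ)/def2-SVP in the gas phase.

Where does the step lead? 

The step yields a -14.5 kcal/mol reaction energy in electronic energy between the separate, relaxed molecules of the two sides at ωB97M-V/def2-TZVP//B3LYP-D3(BJ)/def2-SVP in the gas phase. The blind forecast of -20.0 kcal/mol for the reaction energy in electronic energy between the separate, relaxed molecules of the two sides at ωB97M-V/def2-TZVP//B3LYP-D3(BJ)/def2-SVP in the gas phase came out 5.5 kcal/mol too low. The path shows a -18.8 kcal/mol reaction energy in electronic energy between the minima at the two ends of the path at ωB97M-V/def2-TZVP//B3LYP-D3(BJ)/def2-SVP in the gas phase. The same path shows a -15.8 kcal/mol reaction energy in electronic energy between the minima at the two ends of the path at B3LYP-D3(BJ)/def2-SVP in the gas phase.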